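The forecaster thought this step would look like no familiar addition or elimination, more like a transfer of groups between two molecules. Let us draw what it was looking at. Partner A is `C/[N:4]=[CH:3]\[NH2:5]`, which bears H3, C3, N4 and N5, and partner B is `C=[CH:1][CH:8]=O`, which bears C1 and C8. C3-H3 and C8-C1 break, while H3-C1 and N4-C8 form. On the board, the formyl group of partner B moves from C1 to N4, H3 moves from C3 to C1, and ethylene leaves. The five atoms H3, C3, N4, C8 and C1 make up the ring at the transition state, with N5 outside it. In the drawn product C3 carries a formal negative charge and N5 a formal positive one.

The forecaster judged that five-membered array to be cramped and poorly overlapping. It argued that C8-C1 would be a normal single bond with no good leaving group to help. It thought N4 would be nucleophilic enough to attack C8, but it reasoned, mistakenly, that H3 would have to leave as a formal hydride toward an unactivated alkene carbon; formally H3 moves as a proton, leaving its electron pair on C3, and the alkene is conjugated with the formyl group. The forecaster pictured the amidine side of the product as a formal carbanion next to an iminium, stabilised only in part by the two nitrogen lone pairs. It concluded that the step would be uphill and that the awkward geometry would push the barrier up. The transition state should be late and should look like the products, with N4-C8 largely formed and H3 well along toward C1, and the forecaster guessed a length for each of these two new bonds.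

We turn to the calculation, and we begin with the height. Energies are given in electronic energy at B3LYP-D3(BJ)/def2-SVP in the gas phase, unless something else is named, and a barrier is counted from the complex of the two partners. The climb to the saddle point comes out as a 60.7 kcal/mol barrier in electronic energy above the complex of the two partners at B3LYP-D3(BJ)/def2-SVP in the gas phase. The blind forecast of 54.0 kcal/mol for the barrier in electronic energy above the complex of the two partners at B3LYP-D3(BJ)/def2-SVP in the gas phase came out 6.7 kcal/mol too low. The step as a whole carries a 13.5 kcal/mol reaction energy in electronic energy between the minima at the two ends of the path at B3LYP-D3(BJ)/def2-SVP in the gas phase.

What do the two partners bring to the encounter? The gap from the HOMO of partner A to the LUMO of partner B, 4.2 eV, is smaller than the gap from the HOMO of partner B to the LUMO of partner A, 8.1 eV. Charges are IAO charges and bond orders are Wiberg bond orders in the IAO basis. Now we follow the electrons: partner A has given up 0.37 e of charge at the transition state, and partner B has taken up 0.37 e of charge at the transition state. On the nitrogen that attacks, the reactant shows a charge of -0.34 e on N4 at the reactant end of the path, and the saddle point shows a charge of -0.14 e on N4 at the transition state. On the carbon that receives the hydrogen, the reactant shows a charge of -0.17 e on C1 at the reactant end of the path, and the saddle point shows a charge of -0.35 e on C1 at the transition state.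

What does it cost to bend the two molecules into this arrangement? The electronic distortion energy of partner B at B3LYP-D3(BJ)/def2-SVP in the gas phase, 82.1 kcal/mol, is larger than that of partner A, 37.5 kcal/mol. Against that bill, the calculation sets an electronic interaction energy of -64.8 kcal/mol between the two distorted partners at the transition state at B3LYP-D3(BJ)/def2-SVP in the gas phase.

Now the geometry, atom by atom. The hydrogen starts from C3-H3 at 1.10 Å at the reactant end of the path, and the saddle point has C3-H3 at 1.35 Å at the transition state. The receiving carbon ends up with H3-C1 at 1.10 Å at the product end of the path, and the saddle point has H3-C1 at 1.41 Å at the transition state. The forecast of 1.40 Å for H3-C1 came out 0.01 Å too short, which counts as a hit. The other new bond ends up with N4-C8 at 1.40 Å at the product end of the path, and the saddle point has N4-C8 at 1.54 Å at the transition state. The forecast of 1.80 Å for N4-C8 came out 0.26 Å too long. The carbon-carbon bond that breaks starts from C8-C1 at 1.49 Å at the reactant end of the path and stands at the saddle point with C8-C1 at 2.10 Å at the transition state.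

How far has each bond come? For the two bonds between heavy atoms, N4-C8 has covered 73% of the way to its product bond order, and C8-C1 has covered 63% of the way to its product bond order. For the two bonds to the travelling hydrogen, C3-H3 has covered 47% of the way to its product bond order, and H3-C1 has covered 42% of the way to its product bond order. On average the four forming and breaking bonds stand at 56% of their change in bond order, with a synchronicity of 0.86 at the transition state. The blind forecast that the transition state would be late does not hold: this is a central transition state.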